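The groups on the reacting atoms can be read from the reaction as drawn: `C[C@H:1](c1ncco1)[OH:3].C1CC[C:6](=[O:8])C1>>C[C:1](c1ncco1)=[O:3].C1CC[CH:6]([OH:8])C1`. As drawn, from left to right, this step is an uncatalysed transfer of two hydrogens from an alcohol to a carbonyl group. The alcohol `C[C@@H:1]([OH:3])c1ncco1` is secondary: its stereocentre C1 bears a methyl group, H1, the hydroxyl oxygen O3 with its hydrogen H3, and an oxazole ring, joined through the ring carbon that stands between the ring nitrogen and the ring oxygen. Its partner `[O:8]=[C:6]1CCCC1` is cyclopentanone, a five-membered ring whose carbonyl carbon C6 bears O8 and two ring methylene groups. The two hydrogens change places in the drawing as follows. H1 passes from carbon to carbon: H1-C1 breaks and H1-C6 forms. H3 passes from oxygen to oxygen: O3-H3 breaks and H3-O8 forms. C1-O3 rises to a double bond, and C6-O8 drops to a single bond. New in `C[C:1](=[O:3])c1ncco1` is the ketone group at C1, which now bears no hydrogen; new in `[OH:8][CH:6]1CCCC1` is the hydroxyl group on C6, which now bears the former H1. Measured from the separated molecules, the two barriers share one level, B3LYP-D3(BJ)/def2-SVP in the gas phase, which also gave geometries and harmonic frequencies; in this class two molecules meet at the saddle point. A barrier with zero-point energy is the electronic barrier plus the change in the energy that vibrations retain at absolute zero. This step has an electronic barrier of 21.6 kcal/mol; with zero-point energy it stands at 18.9 kcal/mol: a correction of -2.7 kcal/mol. -2.4 kcal/mol is the median correction over 131 of the class's steps, and -2.9 kcal/mol to -2.0 kcal/mol holds four in five of them; the step told here lies inside that range. On a further step of the class take 2.4 kcal/mol off the electronic barrier and keep a margin of 0.5 kcal/mol: that held in at least four of five counted steps. Tried on this step: 21.6 kcal/mol with 2.4 kcal/mol taken off comes to 19.2 kcal/mol; the calculation gives 18.9 kcal/mol: 0.3 kcal/mol off, inside the margin. B3LYP-D3(BJ)/def2-SVP puts this step's electronic barrier too low: on the same geometries ωB97M-V/def2-TZVP gives 31.6 kcal/mol.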